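As drawn in `C[C:4]1=[C:3](C)[C@@H:6]2CC[C@H:9]1[C:2]2=[O:7]>>C[C:4]1=[CH:9]CC[CH:6]=[C:3]1C.[C-:2]#[O+:7]`, the carbonyl carbon C2 has two carbon neighbours, C6 and C9, and each of these bears one hydrogen. C6 and C9 are the bridgehead carbons of a bridged bicyclic ketone, and C2 with its oxygen O7 forms the one-atom bridge between them. Next to C6 stands C3 and next to C9 stands C4. These two atoms share the molecule's one carbon-carbon double bond, C3-C4, and each of them carries a methyl group. On its remaining side, each of C6 and C9 is bonded to a methylene group, and the two methylene groups are bonded to each other, making up a saturated two-carbon bridge. C2 carries nothing beyond O7, C6 and C9. Read atom by atom, the two sides of the ketone match: a hydrogen, a methylene group and a methyl-bearing alkene carbon stand on each of C6 and C9. The right-hand side of the reaction holds two species: a six-membered ring with two methyl groups, and carbon monoxide, written with a negative formal charge on C2 and a positive one on O7.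

The step drawn here, read from left to right, is a cheletropic loss of carbon monoxide from a cyclic ketone to a diene.

Two bonds break: C6-C2 and C9-C2. Both belong to the ketone carbon, so C2 leaves with O7 as one unit. The six-membered ring of C3, C4, C9, the two methylene carbons and C6 is already present in the reactant and stays closed. No new bond joins atoms that were apart in the reactant; the remaining changes lie between atoms already bonded. C6-C3 rises to a double bond, and C4-C9 rises to a double bond. C3-C4 drops to a single bond, so the one double bond of the ring gives way to two double bonds on either side of it. C2-O7 rises to a triple bond. The diene of the product runs through C6, C3, C4 and C9, with the methyl groups on the middle carbons C3 and C4 and a hydrogen on each of the end carbons C6 and C9. The two methylene groups stand as drawn on both sides. All six bond changes belong to the same step, and the path from the saddle point runs down to these structures at its two ends.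

A bond's progress is the share made of its change in Wiberg bond order from end to end of the path; the energies, electronic, in the gas phase, at B3LYP-D3(BJ)/def2-SVP, count from the minimum at the reactant end of the path. The barrier comes to 36.3 kcal/mol, the reaction energy to +8.9 kcal/mol. The saddle point has C6-C2 at 2.08 Å (bond order 0.41) and C9-C2 at 2.09 Å (bond order 0.41). The 333 steps of its class, computed alike, have a median of 58% for how far the two breaking bonds have come at the saddle point, and eight of ten lie between 56% and 60%; here it is 56% on the mean: this step lies at the lower edge of that span, within a point of its end. Halved at the median of their reaction energies, +28.4 kcal/mol, these steps show a median of 57% at the saddle points of the less uphill half and of 58% in the other half: within a point of each other: in this class the two halves do not part; this step is of the less uphill half. Three classes computed alike, in the order of their median reaction energies, each with that median and with the median of how far the bonds have come at its saddle points: 158 steps of the kind a 1,3-dipolar cycloaddition of an azimine to an alkyne: -51.5 kcal/mol, 30%; 90 steps of the kind a [3,3]-sigmatropic rearrangement of an allylic imidate to an amide (the Overman type): -19.1 kcal/mol, 45%; this step's own class, 333 steps: +28.4 kcal/mol, 58%. A next step of this step's class has 2 points to allow for around the class's median: eight of ten or more of its steps keep within that.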